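Start with the drawing, `COc1cccc(-c2cc[c:1]([N:9]=[N+:2]=[N-:5])[n:8]c2)c1>>COc1cccc(-c2cc[c:1]3[n:9][n:2][n:5][n:8]3c2)c1`, and with what hangs on the atoms that react. The reactant is a pyridine: C1 carries the azide group through N9, and the ring nitrogen N8 sits right next to C1. N8 has no substituent of its own. Its other neighbour in the ring is a carbon with only a hydrogen on it, and the next carbon round carries the aryl group, a benzene ring with a methoxy group meta to the link between the two rings. The other ring neighbour of C1 is also a carbon with only a hydrogen on it. The aryl group stands on no reacting atom and on no neighbour of one. The azide chain runs N9, N2, N5, with the plus charge drawn on N2 and the minus charge on N5, and N5 is the free end of the chain.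

As drawn, from left to right, this step is an azide-tetrazole ring closure.

The step forms one new bond, N8-N5: the free end of the azide chain closes onto the ring nitrogen. No bond breaks as drawn, and no atom enters or leaves, so reactant and product are isomers. The product, `COc1cccc(-c2cc[c:1]3[n:9][n:2][n:5][n:8]3c2)c1`, carries no formal charges. It has a new five-membered ring of one carbon and four nitrogens, fused to the six-membered ring. C1 and N8 are the two atoms common to both rings. N8 holds two neighbours in the reactant and three in the product. N5, bonded to N2 alone in the reactant, is bonded to N2 and N8 in the product. C1-N9 is drawn single in the reactant and as a bond of the new ring in the product. N2-N5 is drawn double in the reactant and as a bond of the new ring in the product. The aryl group and its methoxy group are drawn the same on both sides.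

A bond's progress is the share made of its change in Wiberg bond order from end to end of the path; the energies, electronic, in the gas phase, at B3LYP-D3(BJ)/def2-SVP, count from the minimum at the reactant end of the path. This step's barrier is 20.5 kcal/mol and its reaction energy +1.3 kcal/mol. At the saddle point N8-N5 measures 1.98 Å (bond order 0.45). 37%: so far the forming bond has come at the saddle point; over 382 steps of the class, computed alike, the median is 36%, and the middle eight tenths run from 23% to 39%: this step lies inside that span. Cut in two at their median reaction energy, +0.9 kcal/mol, these steps part so: the half with the lower reaction energies has its saddle points at a median of 25%, the other half at 38%: in this class the bonds have come less far at the saddle points of the steps with the lower reaction energies; this step is of the half with the higher reaction energies. Its class beside two others computed alike, in the order of their median reaction energies; each gives that median and the median of how far the bonds have come at the saddle points: 57 steps of the kind a 1,3-dipolar cycloaddition of an azomethine imine to an alkyne: -58.7 kcal/mol, 24%; 209 steps of the kind a four-electron ring opening of a 2H-oxete: -27.6 kcal/mol, 48%; this step's own class, 382 steps: +0.9 kcal/mol, 36%. Eight of ten or more of the steps of this step's class keep within 13 points of its median; allow for as much on a next step of the class; less far the lower that next step's reaction energy. On the same geometries the more reliable ωB97M-V/def2-TZVP gives this step a reaction energy of -4.6 kcal/mol. In electronic energy the step is therefore downhill, not uphill. At ωB97M-V/def2-TZVP the median reaction energy for this step's class would be about -5 kcal/mol in place of +0.9 kcal/mol, so over half of the steps counted for it are downhill, not uphill.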